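`C[N+:5](=[CH2:10])[CH-:1]/[CH:7]=[C:9](/c1cccc([N+](=O)[O-])c1)[CH3:4]`

Before anything is compared, what stays the same has to be pinned down. In both reactions H4 passes from the methyl carbon C4 to the methylene carbon C10, drawn here for one member: `C[N+:5](=[CH2:10])[CH-:1]/[CH:7]=[C:9](/c1cccc([N+](=O)[O-])c1)[CH3:4]>>C[N:5]([CH3:10])/[CH:1]=[CH:7]\[C:9](c1cccc([N+](=O)[O-])c1)=[CH2:4]`. H4-C4 breaks and H4-C10 forms in the same step. C4-C9 rises to a double bond, and so does C7-C1, while C9-C7 drops to a single bond, and so does N5-C10. The reactant carries a formal positive charge on N5 and a formal negative charge on C1; the product as drawn carries neither.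

What differs is one group on C9: 3-nitrophenyl in the reaction above, 1,3-dioxolan-2-yl in `[CH2:10]=[N+:5](C)[CH-:1]/[CH:7]=[C:9](\[CH3:4])C1OCCO1`. C9 is bonded to C4, the carbon whose bond to H4 breaks. The change therefore sits next to a reacting atom, and on neither end of the moving hydrogen's path. Does a change at that position reach the barrier? Does it touch the two bonds to H4? Where does each path end?

The terms of any energy need fixing at the outset: unless something else is named, an energy here is an electronic energy at ωB97M-V/def2-TZVP on geometries from B3LYP-D3(BJ)/def2-SVP in the gas phase and a barrier is counted from the minimum at the reactant end of the path. Now the barrier for the pair. From the 3-nitrophenyl member to the 1,3-dioxolan-2-yl member the barrier in electronic energy above the minimum at the reactant end of the path at ωB97M-V/def2-TZVP//B3LYP-D3(BJ)/def2-SVP in the gas phase goes up by 2.3 kcal/mol, from 5.1 kcal/mol to 7.4 kcal/mol.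

What has to be known next is what each transition state looks like. Bond orders are Wiberg bond orders in the IAO basis, at B3LYP-D3(BJ)/def2-SVP. As for the position on the path, the transition state is early in both members.

The next bond to ask about is H4-C4, on the carbon next to C9, and it has to be read against H4-C10. In the 3-nitrophenyl member, H4-C10 at the transition state of the 3-nitrophenyl member, 1.50 Å, is longer than H4-C4, 1.28 Å. Turning to the 1,3-dioxolan-2-yl member, H4-C4 at the transition state of the 1,3-dioxolan-2-yl member, 1.28 Å, is shorter than H4-C10, 1.50 Å.

Distances are one measure; how far has each bond come in its bond order? H4-C4 and H4-C10 are about equally far along at the transition state of the 3-nitrophenyl member. Likewise, H4-C4 and H4-C10 are about equally far along at the transition state of the 1,3-dioxolan-2-yl member. Set side by side, the two members are about the same in the H4-C10 distance, the H4-C4 distance, the share of its change in bond order that H4-C10 has made and the share of its change in bond order that H4-C4 has made, all at the transition state.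

Where does each path end? The reaction energy in electronic energy between the minima at the two ends of the path at ωB97M-V/def2-TZVP//B3LYP-D3(BJ)/def2-SVP in the gas phase for the 3-nitrophenyl member, -25.3 kcal/mol, is lower than that for the 1,3-dioxolan-2-yl member, -23.6 kcal/mol.

A sceptic still asks how far the effect on the barrier hangs on the method. The 3-nitrophenyl member shows a barrier of 3.3 kcal/mol in electronic energy above the minimum at the reactant end of the path at B3LYP-D3(BJ)/def2-SVP in the gas phase for the 3-nitrophenyl member. The other member shows a barrier of 4.3 kcal/mol in electronic energy above the minimum at the reactant end of the path at B3LYP-D3(BJ)/def2-SVP in the gas phase for the 1,3-dioxolan-2-yl member.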